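Here is your step; read the groups at its reacting atoms straight off the drawing: `C[N+:6](C)([O-:8])[CH2:2][C:5]#[C:3]c1ccco1>>C[N:6](C)[O:8][C:3](c1ccco1)=[C:5]=[CH2:2]`. The step drawn here, read from left to right, is a [2,3] shift of propargylamine N-oxides to O-allenyl hydroxylamines.

What stands on the nitrogen? N6 carries two methyl groups, O8 and the methylene carbon C2, and the drawing gives N6 a positive and O8 a negative formal charge. And at the other end of the chain? C2 is bonded to C5, C5 is joined to C3 by a triple bond, and C3 bears a furan ring, attached through the ring carbon next to the ring oxygen. The reactant is an amine oxide.

What do you find on the product side? You find a neutral hydroxylamine, with no formal charge on N6 or O8, and O8 is bonded to C3. The carbon chain is now an allene: C3 is the end that bears the furan ring, C5 is the middle carbon, and C2 is the methylene end.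

Which bonds are new, and which are gone? C3-O8 forms and C2-N6 breaks. C5-C2 rises to a double bond, and C3-C5, a triple bond in the reactant, is a double bond in the product.

A reaction energy is the difference between the reactant and the product, each at its lowest located minimum; one set of geometries, optimised at B3LYP-D3(BJ)/def2-SVP, serves both levels; all energies are electronic energies in the gas phase. For this step the calculation gives a reaction energy of -18.1 kcal/mol at B3LYP-D3(BJ)/def2-SVP and of -12.2 kcal/mol at B3LYP-D3(BJ)/def2-TZVP: a shift of +5.9 kcal/mol. Over 36 counted steps of this class, the same change of level shifts the reaction energy by +4.8 kcal/mol in the median, by +4.1 kcal/mol to +6.2 kcal/mol in eight of ten; this step, one of those counted, lies inside that span. For a further step of this class, the estimate of the reaction energy at B3LYP-D3(BJ)/def2-TZVP is the value at B3LYP-D3(BJ)/def2-SVP plus 4.8 kcal/mol, allowing 1.4 kcal/mol (how far that span reaches from its median); that margin is on the change of level alone. For this step the rule yields -18.1 kcal/mol plus 4.8 kcal/mol, that is -13.3 kcal/mol, where B3LYP-D3(BJ)/def2-TZVP gives -12.2 kcal/mol, 1.1 kcal/mol away, inside the margin; without the median shift the two values lie 5.9 kcal/mol apart.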